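`[H]/N=[CH:2]\[O:9][CH3:7]`

Beside its own hydrogen, the reacting carbon C2 carries two groups as drawn: a nitrogen joined by a double bond and bearing one hydrogen, and the oxygen O9, which links on to a methyl group: `[H]/N=[CH:2]\[O:9][CH3:7]>>[O:9]=[CH2:7].N=[CH2:2]`. The steps classed with this one are steps that start from one molecule, taken from two public data sets and computed anew; they share one pattern of bonds with it: a carbon-hydrogen bond forms, a carbon-hydrogen bond breaks, a carbon-oxygen bond breaks and a carbon-oxygen single bond becomes a double bond. For the class it counts which bonds change and which of them share an atom, nothing else in the molecule; no member has more than 9 non-hydrogen atoms. The reactant is a neutral open chain of four non-hydrogen atoms, running nitrogen, C2, O9, C7. O9 has two neighbours, C2 and C7, and bears no hydrogen. C7 is the methyl carbon: its three hydrogens are H7 and two others, and its one bond to a non-hydrogen atom goes to O9. H7 is the hydrogen that changes partner, from C7 to C2, an atom two bonds from C7 along the chain. The C7-H7 bond breaks and the C2-H7 bond forms. The C2-O9 bond breaks, and the chain parts into two molecules. At the saddle point C2, O9, C7 and H7 make up a ring of four atoms. The products are formaldehyde, `[CH2:7]=[O:9]`, whose new carbon-oxygen double bond joins C7 to O9 and leaves C7 with two hydrogens, and methanimine, `[CH2:2]=N`, where C2 now bears the former H7 beside its own hydrogen. Both barriers are electronic energies in the gas phase, counted from the minimum at the reactant end of the path, on geometries from B3LYP-D3(BJ)/def2-SVP. From M06-2X/def2-TZVP to ωB97M-V/def2-TZVP this step's barrier goes from 91.7 kcal/mol to 89.8 kcal/mol: by -1.9 kcal/mol. Among the 64 steps of its class computed alike the median move is -2.3 kcal/mol; between -2.9 kcal/mol and -1.5 kcal/mol lie eight of ten: this step lies inside that span. For a next step computed alike expect the barrier at ωB97M-V/def2-TZVP within 0.8 kcal/mol of its barrier at M06-2X/def2-TZVP plus the class's median: of the steps counted, eight of ten or more bear that out. If nothing is added, this step's barrier at M06-2X/def2-TZVP is 1.9 kcal/mol off the one at ωB97M-V/def2-TZVP; the class's median added gives a sum of 89.4 kcal/mol, 0.4 kcal/mol away: within the allowance. The 64 steps counted include this step.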